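The bonds to be made and broken carry the atom labels of the reaction `C[C:9](C)=[S+:2][O-:4].C[C:8]#[C:6]c1ccc(Cl)cc1>>C[C:9]1(C)[S:2][O:4][C:8](C)=[C:6]1c1ccc(Cl)cc1`. The step drawn here, read from left to right, is a 1,3-dipolar cycloaddition of a sulfine (a thiocarbonyl oxide) to an alkyne.

The sulfine `C[C:9](C)=[S+:2][O-:4]` is an open chain of three heavy atoms, C9, S2 and O4, with two methyl groups on C9. C9 is drawn with a double bond to S2. S2 carries a formal positive charge, and O4, bound to S2 alone, carries a formal negative charge. The alkyne `C[C:8]#[C:6]c1ccc(Cl)cc1` is internal: C8 bears a methyl group, C6 bears a para-chlorophenyl group, and a triple bond joins the two carbons. The sulfine holds no ring, and the one ring of the alkyne is its benzene ring.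

The two ends of the sulfine chain, C9 and O4, are the atoms that attach to the alkyne. C9 joins C6, and O4 joins C8. C9-C6 forms as a new carbon-carbon bond, and O4-C8 forms as a new carbon-oxygen bond. C9-S2 drops to a single bond. C6-C8 drops from a triple to a double bond. S2-O4 is drawn as a single bond on both sides of the arrow.

The product `C[C:8]1=[C:6](c2ccc(Cl)cc2)[C:9](C)(C)[S:2][O:4]1` contains a new five-membered ring and carries no formal charges. In that ring C9 bears its two methyl groups and is singly bound to S2 and C6. S2 has two single bonds, to C9 and O4. C8 bears its methyl group and O4, and a double bond joins it to C6, which bears the para-chlorophenyl group.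

The geometries come from B3LYP-D3(BJ)/def2-SVP; the barriers, electronic energies in the gas phase, count from the separated molecules. The barrier of this step: 24.0 kcal/mol at M06-2X/def2-TZVP; 23.0 kcal/mol at ωB97M-V/def2-TZVP; the move, -1.0 kcal/mol. The 511 steps of its class computed alike show -0.5 kcal/mol in the median for that change, eight of ten between -1.1 kcal/mol and +0.2 kcal/mol: this step lies inside that span. A small median move, -0.5 kcal/mol: on a next step of this class computed alike allow for 0.7 kcal/mol around the barrier at M06-2X/def2-TZVP with the median added: so near the sum came to the barrier at ωB97M-V/def2-TZVP in eight of ten or more of these steps. Tried on this step: 23.5 kcal/mol expected, 23.0 kcal/mol found at ωB97M-V/def2-TZVP: off by 0.5 kcal/mol, inside the allowance.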